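I start with the drawing: `Cl[C:9]#[N+:8][O-:3].CC[C:7](C(F)(F)F)=[O:6]>>CC[C@@:7]1(C(F)(F)F)[O:3][N:8]=[C:9](Cl)[O:6]1`. C9 carries a chlorine atom and sits in a triple bond to N8. N8 bears the formal positive charge, and O3, bonded to it, bears the formal negative charge. On the other side, C7 carries an ethyl group and a trifluoromethyl group, and it is double-bonded to O6. The step drawn here, read from left to right, is a 1,3-dipolar cycloaddition of a nitrile oxide to a carbonyl group. Partner A is `[O-:3][N+:8]#[C:9]Cl`, which bears O3, N8 and C9, and partner B is `CC[C:7](=[O:6])C(F)(F)F`, which bears O6 and C7.

Now the bookkeeping. Two bonds form: C9-O6 and O3-C7. O6-C7 drops to a single bond, and C9-N8 ends as a double bond. The chlorine atom stays on C9. The ethyl and trifluoromethyl groups stay on C7. In the product, C7, O3, N8, C9 and O6 make a ring of five atoms.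

What stays open? I take the geometry of the saddle point next. How long are the two new bonds there? The optimised structure has 2.03 Å for C9-O6 and 2.11 Å for O3-C7 at the transition state.

I move from lengths to bonding. By bond order is meant the Wiberg bond order in the IAO basis, by charge the IAO charge, at B3LYP-D3(BJ)/def2-SVP. How far has each new bond come? I find C9-O6 with a bond order of 0.26 at the transition state and O3-C7 with a bond order of 0.28. On average the two forming bonds stand at 27% of their change in bond order. How evenly do the two move? The path gives a synchronicity of 0.92 at the transition state. And the bonds of the starting molecules? At the same point I read C9-N8 with a bond order of 2.11 at the transition state, O6-C7 with a bond order of 1.58 and O3-N8 with a bond order of 1.32. Where does that place the saddle point between the two ends? The transition state is early. How many stages does the path have? Along the path the bonds change in one stage.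

Does charge pass between the partners, and in which direction? Partner A has given up 0.10 e of charge at the transition state, and partner B has taken up 0.10 e of charge at the transition state.

Now I can ask how high the step is. Unless the sentence names something else, read every energy as electronic energy at ωB97M-V/def2-TZVP on geometries from B3LYP-D3(BJ)/def2-SVP in the gas phase and every barrier as measured from the complex of the two partners. The climb comes out as a barrier of 12.6 kcal/mol above the complex of the two partners, in electronic energy at ωB97M-V/def2-TZVP//B3LYP-D3(BJ)/def2-SVP in the gas phase.

What does it cost to bend each partner into shape, and what comes back from their contact? The 19.1 kcal/mol of electronic energy to distort partner A, the 7.0 kcal/mol of electronic energy to distort partner B and the electronic interaction energy of -20.9 kcal/mol between them add up to the barrier of 5.2 kcal/mol in electronic energy above the separated molecules at B3LYP-D3(BJ)/def2-SVP in the gas phase.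

My final question: where does the step end? The calculation lands at a reaction energy of -43.4 kcal/mol between the minima at the two ends of the path, in electronic energy at ωB97M-V/def2-TZVP//B3LYP-D3(BJ)/def2-SVP in the gas phase.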